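`COC(OC)[C@:4]1(C)[CH:9]=[CH:2][CH2:5][S:6]1(=O)=O`

The bonds to be made and broken here all lie among five labelled atoms, C4, C9, C2, C5 and S6: `COC(OC)[C@:4]1(C)[CH:9]=[CH:2][CH2:5][S:6]1(=O)=O>>COC(OC)/[C:4](C)=[CH:9]\[CH:2]=[CH2:5].O=[S:6]=O`. The step drawn here, read from left to right, is a cheletropic loss of sulfur dioxide from a 3-sulfolene to a diene. On the left these five atoms make up a single five-membered ring. S6 is the sulfur of that ring, with two oxygens doubly bonded to it and with C4 and C5 as its two carbon neighbours. Inside the ring, C9 and C2 are joined by the one carbon-carbon double bond, and each of them carries one hydrogen. On the right the ring is gone: S6 has departed with its two oxygens as sulfur dioxide, and the four carbons stand as an open chain, C4, C9, C2, C5.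

Reading across the drawing, C4-S6 breaks and C5-S6 breaks, in the same step. No bond appears between atoms that were apart on the left. The remaining changes in the carbon chain are changes of order. C4-C9 rises to a double bond. C2-C5 rises to a double bond. C9-C2 drops to a single bond. The double bond of the ring has become the middle single bond of the diene, flanked by two double bonds.

The two carbons that part from sulfur are unlike. C4 carries no hydrogen: besides its ring bonds to C9 and S6 it holds a methyl group and a dimethoxymethyl group, whose carbon bears two methoxy groups and one hydrogen. C4 is also the one stereocentre of the reactant, and that centre is gone in the diene, where C4 is a carbon of a double bond. C5 is a plain methylene, bearing two hydrogens beside its bonds to C2 and S6, and it ends up as the methylene end of the diene. The methyl and dimethoxymethyl groups stay on C4 through the step. On the right, across C4-C9, the dimethoxymethyl group is drawn on the same side as C2 and the methyl group on the opposite side. C9 and C2 bear no substituent on either side of the arrow.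

At B3LYP-D3(BJ)/def2-SVP in the gas phase: electronic energies, counted from the minimum at the reactant end of the path; a bond's progress is the share made of its change in Wiberg bond order between the path's two ends. The barrier comes to 22.7 kcal/mol, the reaction energy to +5.8 kcal/mol. At the saddle point C4-S6 measures 2.29 Å (bond order 0.34) and C5-S6 measures 2.49 Å (bond order 0.26). The 408 steps of its class, computed alike, have a median of 54% for how far the two breaking bonds have come at the saddle point, and eight of ten lie between 50% and 58%; here it is 60% on the mean: this step lies over the upper end of that span. Cut in two at their median reaction energy, +1.1 kcal/mol, these steps part so: the half with the lower reaction energies has its saddle points at a median of 54%, the other half at 55%: in this class the two halves do not part clearly; this step is of the half with the higher reaction energies. Over 87 classes computed alike the classes' saddle points lie at a median of 27% in the most downhill third of the classes, by their median reaction energies (-107.9 kcal/mol to -31.5 kcal/mol), of 39% in the middle third and of 51% in the third at the uphill end (-9.5 kcal/mol to +39.7 kcal/mol); this step's class, at +1.1 kcal/mol, stands in the last third; for related steps textbooks know this direction, the more downhill the earlier the saddle point, as the Hammond postulate. On the same geometries the more reliable ωB97M-V/def2-TZVP gives this step a barrier of 37.9 kcal/mol and a reaction energy of +18.1 kcal/mol. At ωB97M-V/def2-TZVP the median reaction energy for this step's class would be about +14 kcal/mol in place of +1.1 kcal/mol.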